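Bonds form and break on copper in the step below, and I want to walk you through it one stretch at a time: `[CuH:1]<-1(<-[CH2:4]=[CH:2]1c1cc(-n2cnc3c(scc3-c3ccccc3)c2=O)ccc1)<-[C:3]1N(C=CN1c1c(cccc1C)C)c1c(C)cccc1C>>[Cu:1]([C@H:2](c1cc(-n2cnc3c(scc3-c3ccccc3)c2=O)ccc1)[CH3:4])<-[C:3]1N(C=CN1c1c(C)cccc1C)c1c(cccc1C)C`

In the drawing C4-H1 forms while Cu1-H1 and Cu1-C4 break. What happens here is an insertion of an alkene into a copper-hydrogen bond that leaves copper on the inner carbon. An arrow marks a ligand atom that lends electrons to the metal, and neighbouring carbons with arrows are held side-on as one unit.

Now read what sits on the metal. Copper holds the hydrogen H1 directly, it holds the alkene through C2 and C4 together, and it holds C3. At the start Cu1 carries a dixylyl imidazolylidene carbene. In the alkene, C4 is the terminal carbon and C2 carries an aryl ring. That aryl ring bears a fused ring system, joined through a ring nitrogen. The fused system has a sulfur in one ring and a carbonyl in the other, and a phenyl group hangs on the sulfur ring. No bond in that whole aryl portion changes in the drawing. The atoms that move are H1, C4 and Cu1. At the finish C2 is a stereocentre and C4 has become a methyl group.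

A neural network potential named OrbMol v2 provided energies and coordinates; OrbMol v2 imitates ωB97M-V/def2-TZVPD, and a small network trained at that level on similar steps corrected geometries and energies alike.

The drawing leaves a few matters open. Which way round does the addition go, and what settled that? The drawing set the direction of addition, the calculation did not choose it, and the direction with Cu1 on C4 is not told here. Did anyone test the other groups of this molecule? No other reactive group of the molecule was tested. Which spin state does the complex hold? The complex was treated as a singlet at all three points.

Now the shape, starting with the atoms on the metal. Cu1-H1 moves from 1.56 Å at the outset to 1.58 Å at the top, and Cu1-C4 is 2.01 Å at the outset and 2.02 Å at the top. Then comes the bond being made. At the top C4-H1 measures 1.61 Å. The alkene and the ligand contact come last. C2-C4 passes from 1.39 Å at the outset to 1.44 Å at the top, and Cu1-C3 is 1.91 Å at the top. No bond lengths are given for the end, as too few were checked.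

That leaves the energies.

The scale is gas-phase electronic energy, from the first minimum.

The step takes a climb of 11.5 kcal/mol to the saddle point.

The barrier is that of one initial conformer.

The end lies 19.1 kcal/mol below the start. The profile also gives 30.6 kcal/mol for the reverse step. Zero-point energy is left out of the electronic energies, while a hydrogen moves in this step.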